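The forecaster saw the open chain `C/[CH:4]=[C:1](N)/[CH:3]=[C:8](/C)N`, the ring product `C[CH:4]1[C:1](N)=[CH:3][C:8]1(C)N`, the list of bonds that change, and the level and medium of the question. It saw no energy, no length and no bond order from the calculation.

The drawn structures fix the event. The four carbons C4, C1, C3 and C8 stand in a row, with C4 and C8 as the ends of the chain. C8-C4 forms and closes a ring of four atoms. C1-C4 drops to a single bond, C8-C3 drops to a single bond, and C1-C3 rises to a double bond. C4 carries a methyl group. C8 carries a methyl group and an amino group, and C1 carries the second amino group. In the product C8 holds four single bonds, while the amino group on C1 still stands on a doubly bonded carbon.

The forecaster reasoned that closing a conjugated diene to a four-membered ring should cost energy and should meet a high barrier in the unsubstituted case. It thought that the amino group on C1 would cost nothing much, because it would stay conjugated with the new double bond. The amino group on C8 was expected to give up its conjugation once C8 becomes saturated. The forecaster argued, mistakenly, that the two methyl groups would have to turn past one another as the ends rotate; both point outward, and the inward groups are the hydrogen on C4 and the amino group on C8. It held that the amino groups should ease the closure by pushing electron density toward the ends, and that the lost conjugation would cancel much of that help. The barrier was therefore expected to lie somewhat below that of the parent diene. For the geometry, the forecaster pictured ends that would have rotated and approached to roughly midway between the open separation and a full single bond. It guessed a forming bond slightly on the long side of that midpoint, and it expected a central transition state.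

Now the calculation, beginning with the geometry of the saddle point, whose reacting atoms form a ring of four. There the calculation gives C8-C4 at 2.22 Å at the transition state, against C8-C4 at 1.59 Å at the product end of the path. For the electronic description, bond orders are Wiberg bond orders in the IAO basis and charges are IAO charges, at B3LYP-D3(BJ)/def2-SVP. The new bond appears as C8-C4 with a bond order of 0.49 at the transition state, and C8-C4 has made 50% of its change in bond order. The three bonds of the chain appear as C1-C4 with a bond order of 1.25, C1-C3 with a bond order of 1.48 and C8-C3 with a bond order of 1.27. As for the course of the change, along the path the bonds change in one stage.

The height of this saddle point is the remaining question. For the energies, the level is ωB97M-V/def2-TZVP//B3LYP-D3(BJ)/def2-SVP in the gas phase and the energies are given in electronic energy, unless something else is named; a barrier is counted from the minimum at the reactant end of the path. The calculation gives a barrier of 51.1 kcal/mol in electronic energy above the minimum at the reactant end of the path at ωB97M-V/def2-TZVP//B3LYP-D3(BJ)/def2-SVP in the gas phase. For the ring product it gives a reaction energy of 11.2 kcal/mol in electronic energy between the minima at the two ends of the path at ωB97M-V/def2-TZVP//B3LYP-D3(BJ)/def2-SVP in the gas phase.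

On the length of the forming bond: the blind forecast of 2.15 Å for C8-C4 at the transition state came out 0.07 Å too short, which counts as a hit. On the place of the saddle point along the path: the blind forecast that the transition state would be central holds: the transition state is central. On the height: the blind forecast of 39.0 kcal/mol for the barrier in electronic energy above the minimum at the reactant end of the path at ωB97M-V/def2-TZVP//B3LYP-D3(BJ)/def2-SVP in the gas phase came out 12.1 kcal/mol too low.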